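`C[C:3](=O)[N:8](O)[CH2:9][NH2:4]`

An acetyl group, a hydroxyl group and a methylene carbon all sit on the nitrogen N8 in the reaction `C[C:3](=O)[N:8](O)[CH2:9][NH2:4]>>O[N:8]=[CH2:9].C[C:3](=O)[NH2:4]`, and that methylene carbon, C9, carries the amino nitrogen N4. The class of this step gathers steps that start from one molecule, drawn from a public data set and recomputed alike, in each of which, as here, a carbon-nitrogen bond forms, two carbon-nitrogen bonds break and a carbon-nitrogen single bond becomes a double bond. Membership goes by the changing bonds and by which of them share an atom, not by what else the molecule bears; the largest member has 10 non-hydrogen atoms. The reactant is a hydroxamic acid with an aminomethyl group on its nitrogen. Its reacting centres are easily placed on the drawing: C3 is the carbonyl carbon, bonded to a methyl group and a doubly bonded oxygen, N8 has three bonds to heavy atoms and bears no hydrogen, C9 bears two hydrogens, and N4 bears two hydrogens. The four reacting atoms lie along one unbroken chain, C3, N8, C9, N4, so the new bond joins the two ends of that chain. In the same step C3-N4 forms, N8-C3 breaks and C9-N4 breaks, and C9-N8 rises to a double bond. At the saddle point these four atoms make up a ring of four atoms. One molecule gives two: acetamide `C[C:3]([NH2:4])=O`, in which C3 now bears N4, and formaldehyde oxime `[CH2:9]=[N:8]O`, in which N8 and C9 are joined by the new double bond. Gas phase, electronic energies, barriers from the minimum at the reactant end of the path; the geometries come from B3LYP-D3(BJ)/def2-SVP. At B3LYP-D3(BJ)/def2-SVP this step's barrier is 56.6 kcal/mol, at ωB97M-V/def2-TZVP 57.0 kcal/mol: a move by +0.4 kcal/mol. In its class, 162 steps computed alike, the same change comes to +0.1 kcal/mol in the median and to between -2.4 kcal/mol and +4.5 kcal/mol in eight of ten: this step lies inside that span. The class's median move is small, +0.1 kcal/mol, so it is the allowance that counts; for a next step computed alike expect the barrier at ωB97M-V/def2-TZVP within 4.4 kcal/mol of its barrier at B3LYP-D3(BJ)/def2-SVP plus the class's median: of the steps counted, eight of ten or more bear that out. With nothing added this step's barriers at B3LYP-D3(BJ)/def2-SVP and at ωB97M-V/def2-TZVP lie 0.4 kcal/mol apart; adding the median gives 56.7 kcal/mol and leaves 0.3 kcal/mol: within the allowance. The 162 steps counted include this step.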